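The question: which bonds change in the step `C[C:3](=[O:7])[N-:2][N+:4]#[C:1]c1ccoc1>>C[c:3]1[o:7][c:1](-c2ccoc2)[n:4][n:2]1`, and how high is its barrier?

C3 carries a methyl group and, by a double bond, the carbonyl oxygen O7; its third neighbour is N2. C1 carries a furan ring, attached through a ring carbon that has no bond to the ring oxygen, and its other neighbour is N4, joined to it by a triple bond. N2 and N4 are bonded to each other, with a formal negative charge on N2 and a formal positive charge on N4, which leaves the reactant `CC(=O)[N-][N+]#Cc1ccoc1` neutral overall. The step drawn here, read from left to right, is a ring closure of an N-acyl nitrile imine to a 1,3,4-oxadiazole.

Read along the reactant, the atoms O7, C3, N2, N4 and C1 make an open chain of five, with O7 and C1 at its two ends. The furan ring is the one ring present at the start. One bond forms, C1-O7, and it joins the two ends of the chain, so a ring closes. No bond breaks, no atom leaves and no hydrogen changes its place, so the product `C[c:3]1[n:2][n:4][c:1](-c2ccoc2)[o:7]1` is an isomer of the reactant. Three further bonds change their order, taking the new ring as written with alternating single and double bonds. C3-O7 drops to a single bond. N2-C3 rises to a double bond. C1-N4, a triple bond in the reactant, drops to a double bond. The bond between the two nitrogens stays in place. New in the product is a five-membered oxadiazole ring of O7, C3, N2, N4 and C1, in which O7 is bonded to both carbons, C3 bears the methyl group, C1 bears the furan ring, and neither nitrogen bears a substituent or a formal charge.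

B3LYP-D3(BJ)/def2-SVP for energies, geometries and harmonic frequencies alike, an ideal gas at 298.15 K and 1 atm; in this class one molecule passes through the saddle point, and barriers count from the reactant at its lowest located minimum. The Gibbs free energy of activation is the electronic barrier plus the changes in zero-point energy and thermal enthalpy, plus the entropy term, which is minus the temperature times the change in entropy. The barrier goes from 6.3 kcal/mol in electronic energy to 7.7 kcal/mol in free energy: by +1.4 kcal/mol. One molecule keeps its translation and nearly all its rotation: the entropy term alone comes to +2.4 kcal/mol. Four in five of 97 counted reactions of the class show a correction from +0.4 kcal/mol to +1.4 kcal/mol, median +0.8 kcal/mol; here it lies at the upper end of that range. A margin of 0.6 kcal/mol around the electronic barrier plus 0.8 kcal/mol took in at least four in five of these reactions: keep it for a further reaction. For this reaction the sum is 7.1 kcal/mol, the computed barrier 7.7 kcal/mol: a gap of 0.6 kcal/mol, inside the margin.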